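Read the groups off the drawing, and let us start with what stands on the reacting atoms in `CC(=O)[N-:6]/[N+:1](C)=[N:3]/C.C[C:8]([N+](=O)[O-])=[CH2:5]>>CC(=O)[N:6]1[N:1](C)[N:3](C)[C@:8](C)([N+](=O)[O-])[CH2:5]1`.

As drawn, from left to right, this step is a 1,3-dipolar cycloaddition of an azimine to an alkene.

What does the three-nitrogen partner bear? Take its chain atom by atom. N6, at one end, carries the formal negative charge and an acetyl group, so a carbonyl carbon stands right next to it. N1, in the middle, carries the formal positive charge and a methyl group. N3, at the other end, carries a methyl group of its own and is drawn double-bonded to N1.

Now the alkene. You see two carbons of different kinds. C5 is a bare methylene end, with two hydrogens and no other group, while C8 carries both a methyl group and a nitro group.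

Which bonds must form? Match the ends of the chain to the ends of the alkene as the product shows them. N3 meets C8, so the N3-C8 bond forms, and the nitrogen with the methyl group comes to stand on the carbon with the methyl and nitro groups. N6 meets C5, so the N6-C5 bond forms, and the nitrogen with the acetyl group ends up on the methylene carbon. Two bonds form and, as drawn, none breaks. What happens to the double bonds? N3-N1 drops to a single bond, and C8-C5 drops to a single bond. Count around the product and you pass N6, N1, N3, C8 and C5: a five-membered ring with three nitrogens in a row.

What has become of the substituents? Each one stays where it was: the acetyl group on N6, the methyl groups on N1 and N3, the methyl and nitro groups on C8. The formal charges of N6 and N1 are gone in the product, and the nitro group keeps its own drawn charges. C8 now has four different neighbours: the methyl group, the nitro group, N3 and C5. The transition state on this path has the endo shape, with the nitro group as the reference group.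

How far have the two new bonds come when the path crosses its saddle point, and where does that stand among steps of the same class?

At B3LYP-D3(BJ)/def2-SVP in the gas phase: electronic energies, counted from the complex of the two partners; a bond's progress is the share made of its change in Wiberg bond order between the path's two ends. The barrier comes to 6.4 kcal/mol, the reaction energy to -28.5 kcal/mol. The saddle point has N3-C8 at 2.54 Å (bond order 0.14) and N6-C5 at 1.92 Å (bond order 0.48). On the mean the two forming bonds have come 29% of their way at the saddle point; the 227 steps of its class computed alike show a median of 38%, eight of ten between 33% and 41%: this step lies under the lower end of that span. Up to a reaction energy of -29.2 kcal/mol, their median, these steps make up the more downhill half, with saddle points at a median of 37%; the other half at 39%: in this class the bonds have come less far at the saddle points of the more downhill steps; this step is of the less downhill half. Beside two other classes computed alike, from the most downhill on, each with its median reaction energy and the median of how far the bonds have come at its saddle points: an intramolecular Diels-Alder reaction, 342 steps: -36.4 kcal/mol, 35%; this step's class, 227 steps: -29.2 kcal/mol, 38%; a 1,3-borotropic shift of an allylboron compound, 155 steps: +4.5 kcal/mol, 54%. Within 5 points of the median of this step's class: there lie eight of ten or more of its steps, and so much a next step of the class has to allow for; less far the more downhill that next step is.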